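`C[C:8]([CH:1]=[CH2:3])=[CH2:7].O=C1OC[CH:6]=[CH:2]1`

Two new bonds have to be made: C3-C6 forms and C7-C2 forms. No bond is broken outright. In the diene `C[C:8]([CH:1]=[CH2:3])=[CH2:7]`, C3-C1 drops to a single bond and C8-C7 drops to a single bond, while C1-C8 between them rises to a double bond. In the second molecule, `O=C1OC[CH:6]=[CH:2]1`, C6-C2 drops to a single bond.

What comes of this? C3 and C7 are the two ends of the four-carbon chain of the diene, and C6 and C2 are neighbours in the five-membered lactone, so a new carbocycle closes onto the lactone and gives `C[C:8]1=[CH:1][CH2:3][C@H:6]2COC(=O)[C@H:2]2[CH2:7]1`. The methyl group stays on C8.

What does the saddle point look like? There the reacting atoms form a ring of six atoms, and the arrangement is exo.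

Where do the geometries come from, and how are the energies counted? One convention covers all that comes next: the level is B3LYP-D3(BJ)/def2-SVP in the gas phase and the energies are given in electronic energy, unless something else is named; a barrier is counted from the separated molecules. The saddle point and the minima on both sides were optimised there; each other level is a single point on those same structures.

How high is the barrier, and what does the choice of level do to that number? Three other levels were applied, and each one is taken in turn from the starting level.

What does the related level with another basis set do? For this saddle point, in electronic energy in the gas phase, the change from B3LYP-D3(BJ)/def2-SVP to B3LYP/6-31G(d)//B3LYP-D3(BJ)/def2-SVP raises the barrier, counted from the separated molecules, by 8.7 kcal/mol (this shift includes the effect of dropping the dispersion correction).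

What of the next level? Here, in electronic energy in the gas phase, the change from B3LYP-D3(BJ)/def2-SVP to M06-2X/6-311+G(d,p)//B3LYP-D3(BJ)/def2-SVP raises the barrier, counted from the separated molecules, by 4.0 kcal/mol.

And the remaining one? In this case, in electronic energy in the gas phase, the change from B3LYP-D3(BJ)/def2-SVP to ωB97X-D/def2-TZVP//B3LYP-D3(BJ)/def2-SVP raises the barrier, counted from the separated molecules, by 7.5 kcal/mol.

Which barriers stand behind these shifts? Set side by side in the same order, on the geometries optimised at B3LYP-D3(BJ)/def2-SVP, the saddle point's and those of the minima on both sides, the barrier in electronic energy above the separated molecules in the gas phase comes to 15.0 kcal/mol at B3LYP-D3(BJ)/def2-SVP, 23.7 kcal/mol at B3LYP/6-31G(d), 19.0 kcal/mol at M06-2X/6-311+G(d,p) and 22.5 kcal/mol at ωB97X-D/def2-TZVP.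

What is the energy of the whole reaction from the diene and the lactone to the bicyclic product? The optimisation level yields a reaction energy of -44.7 kcal/mol in electronic energy between the separate, relaxed molecules of the two sides at B3LYP-D3(BJ)/def2-SVP in the gas phase. The single points come next, with a reaction energy of -36.2 kcal/mol in electronic energy between the separate, relaxed molecules of the two sides at B3LYP/6-31G(d)//B3LYP-D3(BJ)/def2-SVP in the gas phase. Then comes a reaction energy of -44.4 kcal/mol in electronic energy between the separate, relaxed molecules of the two sides at M06-2X/6-311+G(d,p)//B3LYP-D3(BJ)/def2-SVP in the gas phase. The series closes with a reaction energy of -43.9 kcal/mol in electronic energy between the separate, relaxed molecules of the two sides at ωB97X-D/def2-TZVP//B3LYP-D3(BJ)/def2-SVP in the gas phase.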